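The forecaster had before it the two drawn structures, the list of bonds that change, and the name of the method; it had no geometry, no energy and no bond order from the calculation. The reactant is `C[C:2](=[CH2:1])[O:5][CH2:7]/[CH:8]=[CH:3]/C` and the product is `C[C:2]([CH2:1][C@@H:3](C)[CH:8]=[CH2:7])=[O:5]`. Reading the two against each other gives the bookkeeping at once. C1 is the methylene end of a vinyl ether unit, C2 carries a methyl group and the oxygen O5, and O5 is tied through the methylene C7 to the double bond between C8 and C3, where C3 bears the second methyl group. In the product C1-C3 is a new bond and O5-C7 is lost. C2-O5 rises to a double bond, as does C7-C8, whereas C1-C2 drops to a single bond and so does C8-C3. The six labelled atoms follow one another in a closed chain, so the reacting atoms form a ring of six, and the optimised saddle point has that ring as a chair.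

The forecaster reasoned that this would be a thermal shift through such a six-atom array, with a barrier expected to be typical of its kind. It thought that the methyl group on C2 would help by making the product a ketone, and that this group would also steady the transition state a little. The methyl group on C3 was expected to cost a little at the carbon that becomes bonded. The forecaster concluded that the extra alkyl groups would leave the barrier somewhat under the typical value. For the geometry, the forecaster pictured an open transition state in which the forming carbon-carbon contact would still be long, and in which the breaking carbon-oxygen bond would be stretched but not gone. On the position of the saddle point, the forecaster argued that a product lying below the reactant should pull it toward the reactant side, while it judged that the stretch of the breaking bond should pull the other way; the forecaster concluded that the two would leave it central.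

Geometry comes before energy. The forming bond ends as C1-C3 measuring 1.54 Å at the product end of the path, and the saddle point has C1-C3 measuring 2.34 Å at the transition state. On this distance, the forecast of 2.22 Å for C1-C3 is 0.12 Å shorter than the calculated value and counts as a hit. The ether bond starts as O5-C7 measuring 1.42 Å at the reactant end of the path, and at the top of the path the calculation finds O5-C7 measuring 1.92 Å at the transition state. The forecast of 1.92 Å for O5-C7 is exactly the calculated value and counts as a hit.

Lengths say where the atoms are; how much bonding is left between them needs another quantity, and for it the bond orders are of Wiberg's kind, in the IAO basis and the charges are IAO charges, at B3LYP-D3(BJ)/def2-SVP. The ring at the saddle point then shows a bond order of 0.31 for C1-C3 at the transition state and a bond order of 0.43 for O5-C7. The four bonds that only change their order stand in between single and double values: a bond order of 1.36 for C2-O5, a bond order of 1.40 for C7-C8 and a bond order of 1.49 for C1-C2, with a bond order of 1.50 for C8-C3 closing the ring. Expressed as progress, C1-C3 has made 32% of its change in bond order, and O5-C7 has made 54% of its change in bond order. In the computed profile the path runs in one stage, and on average the two forming and breaking bonds stand at 43% of their change in bond order at the transition state. Regarding the place of the saddle point along the path, the blind forecast that the transition state would be central holds: this is a central transition state.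

What remains is the energy. For all that follows, the level is ωB97M-V/def2-TZVP//B3LYP-D3(BJ)/def2-SVP in the gas phase and the energies are given in electronic energy, unless something else is named; a barrier is counted from the reactant at its lowest located minimum. The rearrangement to the ketone has a reaction energy in electronic energy between the separate, relaxed molecules of the two sides at ωB97M-V/def2-TZVP//B3LYP-D3(BJ)/def2-SVP in the gas phase that comes to -18.2 kcal/mol. The climb to the chair comes out as a barrier of 32.5 kcal/mol in electronic energy above the reactant at its lowest located minimum at ωB97M-V/def2-TZVP//B3LYP-D3(BJ)/def2-SVP in the gas phase. Set against that figure, the blind forecast of 28.5 kcal/mol for the barrier in electronic energy above the reactant at its lowest located minimum at ωB97M-V/def2-TZVP//B3LYP-D3(BJ)/def2-SVP in the gas phase lies 4.0 kcal/mol under the calculated value.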